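`CS[C:6](=[S:1])[O:7][C@H:8](C(C)=O)[CH2:3]C(C)C`

Six atoms make up the ring in which the bonds of this step change, H3, S1, C6, O7, C8 and C3, in the reaction `CS[C:6](=[S:1])[O:7][C@H:8](C(C)=O)[CH2:3]C(C)C>>CS[C:6]([SH:1])=[O:7].CC(=O)/[CH:8]=[CH:3]/C(C)C`. As drawn, from left to right, this step is a Chugaev elimination. Reading the two sides, H3-S1 forms, H3-C3 breaks and C8-O7 breaks. C3-C8 rises to a double bond, O7-C6 rises to a double bond, and C6-S1 drops to a single bond. One molecule enters the step and two leave it.

How high is the saddle point of this ring? And what does that height mean: which kind of energy is being quoted, and from which point on the reactant side is it counted? To speak of a height at all, a convention is needed: the level is ωB97M-V/def2-TZVP//B3LYP-D3(BJ)/def2-SVP in the gas phase and the energies are given in electronic energy, unless something else is named; a barrier is counted from the reactant at its lowest located minimum. On that footing, the calculation gives the step a barrier of 42.5 kcal/mol in electronic energy above the reactant at its lowest located minimum at ωB97M-V/def2-TZVP//B3LYP-D3(BJ)/def2-SVP in the gas phase.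

The first correction to the bare electronic energy is the zero-point energy. Its entry brings a barrier of 38.9 kcal/mol in electronic energy with zero-point energy above the reactant at its lowest located minimum at ωB97M-V/def2-TZVP//B3LYP-D3(BJ)/def2-SVP in the gas phase. As a shift, going from electronic energy to electronic energy with zero-point energy at B3LYP-D3(BJ)/def2-SVP in the gas phase lowers the barrier, counted from the reactant at its lowest located minimum, by 3.6 kcal/mol.

The enthalpy of activation is the difference in enthalpy between the transition state and the reactant. For this quantity the step shows a barrier of 38.9 kcal/mol in enthalpy above the reactant at its lowest located minimum at ωB97M-V/def2-TZVP//B3LYP-D3(BJ)/def2-SVP in the gas phase.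

Next comes free energy, where the step has a barrier of 39.3 kcal/mol in free energy (harmonic, 1 atm) above the reactant at its lowest located minimum at ωB97M-V/def2-TZVP//B3LYP-D3(BJ)/def2-SVP in the gas phase. Expressed as a shift, going from electronic energy to free energy (harmonic, 1 atm) at B3LYP-D3(BJ)/def2-SVP in the gas phase lowers the barrier, counted from the reactant at its lowest located minimum, by 3.2 kcal/mol. What happens when the low modes receive a separate treatment? The calculation then arrives at a barrier of 39.0 kcal/mol in free energy (low modes after Grimme, 1 atm) above the reactant at its lowest located minimum at ωB97M-V/def2-TZVP//B3LYP-D3(BJ)/def2-SVP in the gas phase.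

And the standard state? In the molar state, the harmonic treatment gives a barrier of 39.3 kcal/mol in free energy (harmonic, 1 M) above the reactant at its lowest located minimum at ωB97M-V/def2-TZVP//B3LYP-D3(BJ)/def2-SVP in the gas phase. Its counterpart with the separate treatment of low modes is a barrier of 39.0 kcal/mol in free energy (low modes after Grimme, 1 M) above the reactant at its lowest located minimum at ωB97M-V/def2-TZVP//B3LYP-D3(BJ)/def2-SVP in the gas phase.

From where is all of this counted? A single molecule enters, so the step has no two partners and no complex of them to consider. Every barrier so far starts from the reactant at its lowest located minimum. The path itself has a minimum at its reactant end, which is a starting point of its own. From that point, the computed count is a barrier of 39.8 kcal/mol in electronic energy above the minimum at the reactant end of the path at ωB97M-V/def2-TZVP//B3LYP-D3(BJ)/def2-SVP in the gas phase.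

Where does the step lead? The path has a reaction energy of -2.3 kcal/mol in electronic energy between the minima at the two ends of the path at B3LYP-D3(BJ)/def2-SVP in the gas phase. The step ends with a reaction energy of 0.0 kcal/mol in electronic energy between the minima at the two ends of the path at ωB97M-V/def2-TZVP//B3LYP-D3(BJ)/def2-SVP in the gas phase.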